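`FC(F)[C@H:3]([CH:7]=[CH2:8])[O:4][C:2](C(F)(F)F)=[NH:5]`

N5-C8 has to form and O4-C3 has to break in this reaction: `FC(F)[C@H:3]([CH:7]=[CH2:8])[O:4][C:2](C(F)(F)F)=[NH:5]>>FC(F)/[CH:3]=[CH:7]\[CH2:8][NH:5][C:2](C(F)(F)F)=[O:4]`. The step drawn here, read from left to right, is a [3,3]-sigmatropic rearrangement of an allylic imidate to an amide (the Overman type). What are you starting from? In the imidate, O4 links C3 to C2, and C2 is double-bonded to N5, which carries a hydrogen. C2 also bears the trifluoromethyl group. What sits at C3? It has a hydrogen, a difluoromethyl group and the vinyl group C7-C8, with C8 as its methylene end, and C3 is drawn with a defined configuration. Now turn to the product, an amide. C2-O4 rises to a double bond, and N5-C2 drops to a single bond. C3-C7 rises to a double bond, and C7-C8 drops to a single bond. What does the drawing give you at that alkene? The difluoromethyl group on C3 and the methylene carbon C8 stand cis across it, and the product has no stereocentre. In the calculation, the reacting atoms at the saddle point form a ring of six atoms, a chair. The level is B3LYP-D3(BJ)/def2-SVP throughout, and the kind of energy is electronic; no structure was relaxed in a solvent model: each such model acts on the gas-phase geometries as they are; as its zero a barrier has the reactant at its lowest located minimum. The barrier of this step is 34.3 kcal/mol in the gas phase, 32.8 kcal/mol in a conductor-like polarizable continuum model of acetonitrile; that makes a shift of -1.5 kcal/mol. Looking at all 395 counted steps of this class, the median shift of the barrier is -1.9 kcal/mol; eight of ten lie between -3.3 kcal/mol and -0.4 kcal/mol; this step is one of the counted; it lies within that span. Turning to a further step of this class, take 1.9 kcal/mol off its barrier in the gas phase to estimate the one in the conductor-like model of acetonitrile, plus or minus 1.5 kcal/mol, the span's greatest distance from the median; the margin takes up the spread of the shift: how near a continuum model comes to a real solvent is another matter; with 1.5 kcal/mol of margin on 1.9 kcal/mol, eight cases of ten share the sign of the shift, while its size runs from -3.3 kcal/mol to -0.4 kcal/mol. This step's barrier by the rule is 34.3 kcal/mol less 1.9 kcal/mol, which is 32.4 kcal/mol, while the conductor-like model of acetonitrile gives 32.8 kcal/mol, so that 0.4 kcal/mol lies between the two, inside the margin; the barrier in the gas phase, left as it is, lies 1.5 kcal/mol from the value computed in the conductor-like model of acetonitrile.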